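`CC(C)O[C:3]1=[CH:4][C@H:7]2O[C@@H:9]1[CH:6]=[CH:5]2>>CC(C)O[c:3]1[cH:4][cH:7]o[cH:9]1.[CH:5]#[CH:6]`

`Fc1cc(F)cc([C:3]2=[CH:4][C@@H:7]3O[C@H:9]2[CH:6]=[CH:5]3)c1>>Fc1cc(F)cc(-[c:3]2[cH:4][cH:7]o[cH:9]2)c1.[CH:5]#[CH:6]`

One class holds both reactions shown: taken from left to right as drawn, either one is a retro-Diels-Alder loss of an alkyne from a 7-oxanorbornadiene to a furan.

One group is all that separates the two structures: on C3 the isopropoxy member carries an isopropoxy group, joined through its oxygen, and the 3,5-difluorophenyl member carries a 3,5-difluorophenyl ring, joined through a ring carbon. On the left-hand side of each reaction stands a single bridged ring system. C7 and C9 are its bridgehead carbons, and three bridges link them: the ring oxygen, the pair C5 and C6, and the pair C4 and C3. On the right-hand side stand two molecules: a furan that bears the group on C3, and the alkyne made of C5 and C6.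

The bond changes are the same in the isopropoxy member and the 3,5-difluorophenyl member. C7-C5 and C9-C6 break, and neither is present on the right-hand side. C6-C5, a double bond on the left-hand side, is a triple bond on the right-hand side. In the furan, drawn with alternating bonds, C7-C4 rises to a double bond, C3-C9 rises to a double bond, and C4-C3 drops to a single bond.

The changed group sits on C3 on each side, an atom whose bonds change: C3 is an end of C4-C3 and of C3-C9. Its neighbour C9 is an end of the broken C9-C6. C7-C5 is further off, with C4 between C3 and C7.

The four reaction energies are computed at B3LYP-D3(BJ)/def2-SVP for the gas phase; a reaction energy is, for both members, the difference between the separate, relaxed molecules of the two sides, left-hand side subtracted from right-hand side; a difference of 1.0 kcal/mol or less is too close to call; above that, the lower reaction energy is the more negative or less positive one; reactants and products keep the structures optimised at B3LYP-D3(BJ)/def2-SVP, where their harmonic frequencies are computed as well; free energy is meant at 298.15 K, with each molecule as an ideal gas at 1 atm; two product molecules have more free motion than the one reactant had, and only the free energy counts that gain of entropy.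

Taken in electronic energy, the reaction energy is 18.6 kcal/mol in the isopropoxy member's case and 15.1 kcal/mol in the 3,5-difluorophenyl member's; the 3,5-difluorophenyl member's reaction energy is the lower of the two, by 3.5 kcal/mol.

For the reaction energy in free energy the calculation returns 3.4 kcal/mol for the isopropoxy member and 0.0 kcal/mol for the 3,5-difluorophenyl member; the two differ by 3.4 kcal/mol, with the 3,5-difluorophenyl member the lower.

Subtracting the isopropoxy member's reaction energy from the 3,5-difluorophenyl member's gives the energy of a formal exchange: the 3,5-difluorophenyl member's reaction forwards, the isopropoxy member's backwards.

As the kind of energy changes, the isopropoxy member's reaction energy shifts by -15.2 kcal/mol, the 3,5-difluorophenyl member's by -15.1 kcal/mol: the difference goes from -3.5 kcal/mol to -3.4 kcal/mol, a change of 0.1 kcal/mol.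

Within the class (202 counted pairs from 157 reactions), a reaction energy shifts by 15.3 kcal/mol in the median, a difference by 0.3 kcal/mol (sizes only); eight in ten differences change by 1.3 kcal/mol at most; 108 pairs can be ranked in electronic energy, and in free energy the ranking is unchanged in 94, reversed in none and lost, as too close, in 14; this pair was itself counted.

On a further pair from this class, the difference in electronic energy serves as the estimate in free energy, to within 1.3 kcal/mol eight times out of ten; the lower member stays the lower in 94 of 108 pairs that can be ranked; the 0.3 kcal/mol of a difference compares with 15.3 kcal/mol for a reaction energy on its own: at least double; the 1.3 kcal/mol reflects how the differences scatter, not how accurate the harmonic treatment is.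

The rule, applied to this pair, misses by 0.1 kcal/mol, within the 1.3 kcal/mol allowed; the ranking is the same both times: the 3,5-difluorophenyl member lies lower in electronic energy and in free energy.

How often such an estimate holds was counted on some computed cases of the class; for further cases it may hold less often.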